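We start from the drawing on the board: `C[N+:4](C)([CH2-:2])[CH2:7][CH3:6]>>C[N:4](C)[CH3:2].[CH2:7]=[CH2:6]`. N4 bears the positive formal charge and carries two methyl groups, the methylene C2 and an ethyl group joined through C7. C2 bears the negative formal charge. C6 is the outer carbon of the ethyl group, next to C7, and it holds H6. Reading across the arrow, the new bond H6-C2 forms. H6-C6 breaks and C7-N4 breaks. C6-C7 rises to a double bond, and C2, now holding the former H6, stands as a third methyl group on N4.

As drawn, from left to right, this step is an alpha',beta elimination of a free ammonium ylide over five centres, the ylide carbon taking the beta hydrogen, giving an alkene and a tertiary amine.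

The saddle point and the minima on both sides come from optimisation at B3LYP-D3(BJ)/def2-SVP, and each further level is a single point on those structures. So we have two questions for the board. How high is the saddle point above the reactant, and what does each level give for that barrier and for the reaction energy?

A word on our convention: unless something else is named, an energy here is an electronic energy at B3LYP-D3(BJ)/def2-SVP in the gas phase, and a barrier is counted from the reactant at its lowest located minimum. For the saddle point, the calculation has a 6.7 kcal/mol barrier in electronic energy above the reactant at its lowest located minimum at B3LYP-D3(BJ)/def2-SVP in the gas phase. Across the two sides of the step we write down a reaction energy in electronic energy between the separate, relaxed molecules of the two sides at B3LYP-D3(BJ)/def2-SVP in the gas phase that comes to -37.7 kcal/mol.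

Now we change the basis set and keep the functional. The board gets an 8.0 kcal/mol barrier in electronic energy above the reactant at its lowest located minimum at B3LYP-D3(BJ)/def2-TZVP//B3LYP-D3(BJ)/def2-SVP in the gas phase. The two sides of the step carry a reaction energy in electronic energy between the separate, relaxed molecules of the two sides at B3LYP-D3(BJ)/def2-TZVP//B3LYP-D3(BJ)/def2-SVP in the gas phase that comes to -38.4 kcal/mol. In electronic energy in the gas phase, the change from B3LYP-D3(BJ)/def2-SVP to B3LYP-D3(BJ)/def2-TZVP//B3LYP-D3(BJ)/def2-SVP raises the barrier, counted from the reactant at its lowest located minimum, by 1.3 kcal/mol.

One more level from that family comes next, and its basis set differs again. Here we find a 7.0 kcal/mol barrier in electronic energy above the reactant at its lowest located minimum at B3LYP/6-31G(d)//B3LYP-D3(BJ)/def2-SVP in the gas phase. Beside it we note a reaction energy in electronic energy between the separate, relaxed molecules of the two sides at B3LYP/6-31G(d)//B3LYP-D3(BJ)/def2-SVP in the gas phase that comes to -45.0 kcal/mol. In electronic energy in the gas phase, the change from B3LYP-D3(BJ)/def2-SVP to B3LYP/6-31G(d)//B3LYP-D3(BJ)/def2-SVP moves the barrier, counted from the reactant at its lowest located minimum, by 0.3 kcal/mol, which counts as about the same.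

Now we take another functional and keep that basis set. The saddle point now stands at a 14.4 kcal/mol barrier in electronic energy above the reactant at its lowest located minimum at M06-2X/6-31G(d)//B3LYP-D3(BJ)/def2-SVP in the gas phase. For the two sides we have a reaction energy in electronic energy between the separate, relaxed molecules of the two sides at M06-2X/6-31G(d)//B3LYP-D3(BJ)/def2-SVP in the gas phase that comes to -35.7 kcal/mol. In electronic energy in the gas phase, the change from B3LYP-D3(BJ)/def2-SVP to M06-2X/6-31G(d)//B3LYP-D3(BJ)/def2-SVP raises the barrier, counted from the reactant at its lowest located minimum, by 7.7 kcal/mol.

A further functional remains, with two basis sets, and we begin with the one the geometry used. The calculation yields a 12.9 kcal/mol barrier in electronic energy above the reactant at its lowest located minimum at ωB97X-D/def2-SVP//B3LYP-D3(BJ)/def2-SVP in the gas phase. Next to that we write a reaction energy in electronic energy between the separate, relaxed molecules of the two sides at ωB97X-D/def2-SVP//B3LYP-D3(BJ)/def2-SVP in the gas phase that comes to -36.4 kcal/mol. In electronic energy in the gas phase, the change from B3LYP-D3(BJ)/def2-SVP to ωB97X-D/def2-SVP//B3LYP-D3(BJ)/def2-SVP raises the barrier, counted from the reactant at its lowest located minimum, by 6.2 kcal/mol.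

The last entry on our board uses the other basis set. It carries a 14.8 kcal/mol barrier in electronic energy above the reactant at its lowest located minimum at ωB97X-D/6-311+G(d,p)//B3LYP-D3(BJ)/def2-SVP in the gas phase. The two sides of the step stand at a reaction energy in electronic energy between the separate, relaxed molecules of the two sides at ωB97X-D/6-311+G(d,p)//B3LYP-D3(BJ)/def2-SVP in the gas phase that comes to -35.1 kcal/mol. In electronic energy in the gas phase, the change from B3LYP-D3(BJ)/def2-SVP to ωB97X-D/6-311+G(d,p)//B3LYP-D3(BJ)/def2-SVP raises the barrier, counted from the reactant at its lowest located minimum, by 8.1 kcal/mol.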